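In `[CH:2]#[N+:1][CH2-:5].CN(C)/[CH:6]=[CH:9]/C#N>>CN(C)[C@H:6]1[CH2:5][N:1]=[CH:2][C@@H:9]1C#N`, the bonds to be made are C2-C9 and C5-C6, and none has to be broken. As drawn, from left to right, this step is a 1,3-dipolar cycloaddition of a nitrile ylide to an alkene. The ylide `[CH:2]#[N+:1][CH2-:5]` is a chain of three atoms: C2 carries one hydrogen and is triple-bonded to N1, N1 carries the formal positive charge, and C5 is a methylene end with the formal negative charge. The alkene `CN(C)/[CH:6]=[CH:9]/C#N` has one hydrogen on each of its two carbons, a dimethylamino group on C6 and a cyano group on C9, and these two groups are drawn trans across the double bond. C2 is joined to the carbon with the cyano group, and C5 to the carbon with the dimethylamino group. C9-C6 drops to a single bond. The triple bond at N1 becomes a double bond to C2. What is new in the product `CN(C)[C@H:6]1[CH2:5][N:1]=[CH:2][C@@H:9]1C#N` is a five-membered ring of N1, C2, C9, C6 and C5, with C6 and C9 drawn as stereocentres. The geometries come from B3LYP-D3(BJ)/def2-SVP; the barriers, electronic energies in the gas phase, count from the separated molecules. This step's barrier is 9.9 kcal/mol at B3LYP-D3(BJ)/def2-SVP and 11.0 kcal/mol at B3LYP-D3(BJ)/def2-TZVP: it moves by +1.1 kcal/mol. That move has a median of +1.8 kcal/mol in its class (105 steps computed alike) and runs from +1.4 kcal/mol to +2.2 kcal/mol in eight of ten: this step lies under the lower end of that span. What carries over to a next step computed alike is the barrier at B3LYP-D3(BJ)/def2-SVP plus the class's median, with an allowance of 0.4 kcal/mol, as an estimate of the barrier at B3LYP-D3(BJ)/def2-TZVP: it held in eight of ten or more of these steps. On this step itself the barrier at B3LYP-D3(BJ)/def2-SVP lies 1.1 kcal/mol from the one at B3LYP-D3(BJ)/def2-TZVP; the median added brings it to 11.7 kcal/mol, 0.7 kcal/mol away: outside the allowance. This step is itself among the 105 steps counted.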